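Look at the two partners as they are drawn, `[H]/[N:5]=[CH:3]/O` and `C1[CH2:9][CH:4]1[OH:1]`. In the first, C3 is doubly bonded to N5 and carries a hydroxyl group; N5 carries one hydrogen. In the second, C4 sits in a three-membered carbon ring, bears the hydroxyl oxygen O1, and has the methylene carbon C9 as a ring neighbour. H1 is the hydrogen on O1. The product is `O[CH:3]([NH2:5])[CH2:9]C[CH:4]=[O:1]`, an open chain.

Which bonds must change to get there? C3-C9 forms and N5-H1 forms. C9-C4 breaks and O1-H1 breaks. C4-O1 rises to a double bond, and C3-N5 drops to a single bond. You can trace the reacting atoms N5, C3, C9, C4, O1 and H1 round a ring of six atoms.

What would you expect with nothing but these drawings? The forecaster reasoned that stretching the ring bond should push electron density from C9 toward C3. It reasoned that O1 could steady the charge that would then develop at C4. The forecaster thought that the heavy-atom shifts would create the charges that pull the hydrogen across. The hydrogen was expected to move only once O1 had become acidic enough and N5 basic enough. So the forecaster expected the carbon-carbon bond to be made before the hydrogen arrives on nitrogen, and it expected a path in two stages with a single transition state. The forecaster judged that the transition state should be central. On the height of the climb, the forecaster argued that breaking a carbon-carbon bond between two neutral partners should be costly.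

Now walk the path. Two conventions are needed: bond orders are Wiberg bond orders in the IAO basis, and barriers are counted from the complex of the two partners; unless something else is named they are given in electronic energy, in the gas phase, at B3LYP-D3(BJ)/def2-SVP.

Where does H1 stand between O1 and N5 near the top, and how do the two carbon-carbon contacts look there? The calculation finds that 25% into the stretch of the path in which the bonds change, the electronic energy at B3LYP-D3(BJ)/def2-SVP in the gas phase stands at 43.8 kcal/mol above the complex of the two partners; C3-C9 is 2.34 Å long (bond order 0.25), N5-H1 is 1.18 Å long (0.55), C9-C4 is 1.81 Å long (0.60), O1-H1 is 1.32 Å long (0.34).

And where is the top itself? According to the calculation, the transition state lies at 29% of the stretch of the path in which the bonds change. The climb comes out as a barrier of 44.4 kcal/mol in electronic energy above the complex of the two partners at B3LYP-D3(BJ)/def2-SVP in the gas phase. On the same geometries the calculation also gives a barrier of 46.9 kcal/mol in electronic energy above the complex of the two partners at ωB97M-V/def2-TZVP//B3LYP-D3(BJ)/def2-SVP in the gas phase. On the height: the blind forecast of 37.0 kcal/mol for the barrier in electronic energy above the complex of the two partners at B3LYP-D3(BJ)/def2-SVP in the gas phase came out 7.4 kcal/mol too low. On the location: the blind forecast that the transition state would be central holds: judged by how far the bond changes have come, the transition state is central.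

How do the bonds compare at the top? The calculation says that at the transition state, O1-H1 and N5-H1 are about equally far along, and that at the transition state, C3-C9 is less advanced than N5-H1.

Next, look toward the product end. Keep your eye on the opened ring bond, on the new carbon-carbon contact, and on H1 at its new partner. Here 76% into the stretch of the path in which the bonds change, the electronic energy at B3LYP-D3(BJ)/def2-SVP in the gas phase stands at 22.6 kcal/mol above the complex of the two partners; C3-C9 is 1.89 Å long (bond order 0.80), N5-H1 is 1.02 Å long (0.85), C9-C4 is 2.19 Å long (0.10), O1-H1 is 1.79 Å long (0.06).

Do the changes come in separate bursts? On the form of the path: the blind forecast that the path would run in two stages does not hold: along the path the bonds change in one stage. On the sequence: the forecast that C3-C9 would change before N5-H1 along the path is one that the numbers lean against: they put N5-H1 ahead, though not by enough on every measure for a firm call.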